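Notes to self on this step, drawn as `COc1ccc(NC(=O)[C@@H](c2ccc3cc(C(=O)NO)sc3c2)[N:8](CCC[CH2:5][Br:3])Cc2ccccc2)cc1>>COc1ccc(NC(=O)[C@@H](c2ccc3cc(C(=O)NO)sc3c2)[N+:8]2(Cc3ccccc3)CCC[CH2:5]2)cc1.[Br-:3]`. First, what sits around the reacting atoms. N8 is a tertiary amine nitrogen with three carbon groups on it: a benzyl group, the four-carbon chain, and a stereocentre carrying an amide carbonyl and a benzothiophene ring. The amide nitrogen bears a methoxyphenyl group. C5 is the terminal methylene carbon of the chain, bonded to Br3. The reactant is neutral. The product side is a cation with a positive N8 plus a bromide anion. N8-C5 forms and C5-Br3 breaks. The product has a five-membered ring.

Read left to right, the step is a ring closure in which an amine displaces bromide from its own chain.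

What would one guess from the drawing alone? The forecaster reasoned that separating charge in a neutral molecule would be costly. It argued that the tether would only roughly allow a collinear line-up of N8, C5 and Br3. It also thought that the neighbouring carbon would make the lone pair on N8 a poorer nucleophile. Against this, bromide was expected to gain from contacts with nearby hydrogens and from attraction to the forming ammonium centre. The forecaster judged that charge separation would make the saddle point late, and that the tether would keep N8 close to C5.

So how long are the two bonds at the saddle point? Bond orders are Wiberg's, from GFN2-xTB. For a baseline, the reactant has C5-Br3 at 1.95 Å at the reactant end of the path. Set beside it, the optimised structure has 2.05 Å for N8-C5 and 2.50 Å for C5-Br3 at the transition state. On the forming bond, the forecast of 2.05 Å for N8-C5 was right to the printed digit. The forecast of 2.60 Å for C5-Br3 was 0.10 Å too long. The same structure carries N8-C5 with a bond order of 0.32 and C5-Br3 with a bond order of 0.55. These bond orders put the saddle point earlier than the forecaster expected. In the product the calculation has N8-C5 at 1.53 Å at the product end of the path.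

Now, how high is the barrier? Geometries and energies were computed with OrbMol v2, a neural network potential. The zero is the minimum at the reactant end of the path, the scale gas-phase electronic energy, save where noted. The calculation arrives at a barrier that comes to 28.5 kcal/mol. The blind forecast of 26.0 kcal/mol for the barrier was 2.5 kcal/mol too low. Where does the step end? The computed figure is a 3.3 kcal/mol reaction energy between the minima at the two ends of the path, where the products lie together as an ion pair. Only one starting conformer was followed. The potential learned to reproduce ωB97M-V/def2-TZVPD energies and forces. The uphill reaction energy belongs to the gas phase. A polar solvent stabilises the ammonium and bromide ions, and there such a ring closure runs downhill.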